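A: Start with the molecule as drawn, `C[CH:6]1[O:8][C:9](=O)[NH:1]1`. It is a ring of four atoms: C6, O8, C9 and N1. C6 carries a methyl group and a hydrogen and stands between O8 and N1. C9 carries a carbonyl oxygen outside the ring and also stands between O8 and N1. N1 keeps its hydrogen throughout.

B: And the products?

A: They are `CC=O` and `N=C=O`. The whole step is `C[CH:6]1[O:8][C:9](=O)[NH:1]1>>C[CH:6]=[O:8].O=[C:9]=[NH:1]`. C6-N1 breaks and C9-O8 breaks. C6-O8 rises to a double bond, and N1-C9 rises to a double bond. At the saddle point the reacting atoms form a ring of four atoms.

B: What would one say from the drawing alone, with no number at hand?

A: The forecaster reasoned that opening a small ring into two unconstrained fragments should help the reaction along. It reasoned that the polar character of the breaking bonds should keep the barrier below that of an unactivated ring of this kind. The forecaster expected a single passage over one transition state.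

B: Which bond did it send off ahead of the other?

A: The forecaster expected C6-N1 to stretch before C9-O8. It reasoned that positive character on C6 would be supported by O8 and by the methyl group, while negative character on N1 would spread into the carbonyl group at C9. The forecaster thought that letting C9-O8 go ahead would leave charge on O8 with poorer compensation. It judged that the transition state should be central, since release of energy should keep it from being late.

B: Then walk the path. Conventions, please.

A: On the energies, the level is B3LYP-D3(BJ)/def2-SVP in the gas phase and the energies are given in electronic energy, unless something else is named; a barrier is counted from the minimum at the reactant end of the path. On the bonding measures, by bond order is meant the Wiberg bond order in the IAO basis, by charge the IAO charge.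

B: Where do the two ring bonds stand near the reactant end?

A: Look at both of them side by side: 5% into the stretch of the path in which the bonds change, the electronic energy at B3LYP-D3(BJ)/def2-SVP in the gas phase stands at 6.4 kcal/mol above the minimum at the reactant end of the path; C6-N1 is 1.58 Å long (bond order 0.91), C9-O8 is 1.46 Å long (0.88).

B: How high is the top of the path?

A: The calculation gives a barrier in electronic energy above the minimum at the reactant end of the path at B3LYP-D3(BJ)/def2-SVP in the gas phase that comes to 39.2 kcal/mol. On the same geometry, a second treatment of the energy yields a barrier in electronic energy above the minimum at the reactant end of the path at ωB97M-V/def2-TZVP//B3LYP-D3(BJ)/def2-SVP in the gas phase that comes to 41.0 kcal/mol.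

B: And against the estimate made in advance?

A: On the height, the blind forecast of 36.0 kcal/mol for the barrier in electronic energy above the minimum at the reactant end of the path at B3LYP-D3(BJ)/def2-SVP in the gas phase came out 3.2 kcal/mol too low.

B: Where on the path is that top?

A: In the computed path the transition state lies at 55% of the stretch of the path in which the bonds change. The blind forecast that the transition state would be central does not hold: judged by how far the bond changes have come, the transition state is late.

B: What remains of the ring beyond the top?

A: Look at the same two bonds again on the product side: 75% into the stretch of the path in which the bonds change, the electronic energy at B3LYP-D3(BJ)/def2-SVP in the gas phase stands at 33.5 kcal/mol above the minimum at the reactant end of the path; C6-N1 is 2.14 Å long (bond order 0.14), C9-O8 is 2.01 Å long (0.15).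

B: Is there any pause along the way?

A: As for the form of the path, the blind forecast that the path would run in one stage holds: the path runs in one stage.

B: That leaves the sequence of the two breaking bonds.

A: At the saddle point itself, at the transition state, C6-N1 and C9-O8 are about equally far along. Concerning the sequence, the blind forecast that C6-N1 would change before C9-O8 along the path stays open: the calculation does not settle it.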